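Groups on the reacting atoms, read off `COC(=O)[C:6](/[CH:2]=[CH:8]\[CH:5]=[CH2:1])=[C:9]=O>>COC(=O)[C:6]1=[CH:2][CH:8]=[CH:5][CH2:1][C:9]1=O`: C6 bears the methyl ester group, attached through the ester's carbonyl carbon, and C6 also bears the dienyl chain at C2, with its third link being the double bond to C9. The step drawn here, read from left to right, is a six-electron ring closure of a dienylketene to a cyclohexa-2,4-dienone. Notes on the left side. C9 is the central ketene carbon: it carries the ketene oxygen and no hydrogen. C6 has no hydrogen either, so the substituted end of the ketene has two carbon groups on it, the ester group and the chain. The chain has four carbons, running C2, C8, C5, C1. Its double bonds are C2-C8 and C5-C1, with the single bond C8-C5 between them. C2, C8 and C5 carry one hydrogen each, and C1 is a methylene end with two hydrogens. No other substituent sits on the chain.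

Now the right side. The product is a six-membered carbocycle, and going round it the atoms are C6, C2, C8, C5, C1, C9. C9 is now a ring ketone carbon and still carries its oxygen. C1 is now a ring methylene between C5 and C9. The ester group stays on C6, which puts it on a ring carbon directly next to the ketone carbon.

What has to change between the two drawings: the one new bond is C9-C1, which forms between the ketene carbon and the methylene end of the chain, and that closes the ring. Nothing breaks outright. The other changes are changes of order around the ring atoms. C9-C6 drops to a single bond. C2-C8 drops to a single bond. C5-C1 drops to a single bond. C6-C2 rises to a double bond. C8-C5 rises to a double bond. The bonds of the ester group stand outside this list, and so does the carbon-oxygen bond at C9. The product has its ring double bonds at C6-C2 and C8-C5, and the ester group sits on C6.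

A bond's progress is the share made of its change in Wiberg bond order from end to end of the path; the energies, electronic, in the gas phase, at B3LYP-D3(BJ)/def2-SVP, count from the minimum at the reactant end of the path. 7.9 kcal/mol up to the saddle point, -23.3 kcal/mol from end to end of the path. The saddle point in numbers: C9-C1 2.18 Å (bond order 0.30). The 94 steps of its class, computed alike, have a median of 28% for how far the forming bond has come at the saddle point, and eight of ten lie between 25% and 29%; here it is 30%: this step lies at the upper edge of that span. Of these steps the half with a reaction energy of -28.2 kcal/mol or under has its saddle points at a median of 27%, the other half at 28%: in this class the two halves do not part clearly; this step is of the less downhill half. Its class beside two others computed alike, in the order of their median reaction energies; each gives that median and the median of how far the bonds have come at the saddle points: 57 steps of the kind a 1,3-dipolar cycloaddition of an azomethine imine to an alkyne: -58.7 kcal/mol, 24%; this step's own class, 94 steps: -28.2 kcal/mol, 28%; 508 steps of the kind a [1,5]-sigmatropic hydrogen shift: -3.4 kcal/mol, 49%.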